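`C[C@H:5]1[CH:8]=[C:4](c2ccccc2F)[CH2:1][S:7]1(=O)=O`

A: The methyl group sits on C5, which is bonded to S7. The other carbon on S7 is C1, a methylene end, and the fluorophenyl group sits next to it on C4. C8 carries only hydrogen and links C5 to C4 through its double bond to C4. S7 bears two oxygens. The step as drawn is `C[C@H:5]1[CH:8]=[C:4](c2ccccc2F)[CH2:1][S:7]1(=O)=O>>C/[CH:5]=[CH:8]\[C:4](c1ccccc1F)=[CH2:1].O=[S:7]=O`.

B: What changes in it?

A: C5-S7 and C1-S7 break. C8-C4 drops to a single bond, while C5-C8 and C4-C1 each rise to a double bond.

As drawn, from left to right, this step is a cheletropic loss of sulfur dioxide from a 3-sulfolene to a diene.

B: What would one expect from the structures alone?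

A: The forecaster reasoned that two bonds breaking at once should make a hard climb. It expected conjugation of the aryl group with the forming diene to help the transition state, and the methyl on C5 to help as well. It assumed that the penalty for the methyl lying cis to the C4 substituent would roughly cancel that help. The forecaster reasoned that trading two carbon-sulfur bonds for one new pi bond and conjugation should cost energy. It expected the aryl conjugation to trim that cost and the cis diene to give some back.

B: How high is the barrier, then?

A: Energies are given in electronic energy at ωB97M-V/def2-TZVP//B3LYP-D3(BJ)/def2-SVP in the gas phase, unless something else is named, and a barrier is counted from the reactant at its lowest located minimum. The calculation gives a barrier of 38.8 kcal/mol in electronic energy above the reactant at its lowest located minimum at ωB97M-V/def2-TZVP//B3LYP-D3(BJ)/def2-SVP in the gas phase. The blind forecast of 34.0 kcal/mol for the barrier in electronic energy above the reactant at its lowest located minimum at ωB97M-V/def2-TZVP//B3LYP-D3(BJ)/def2-SVP in the gas phase lies 4.8 kcal/mol under the calculated value.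

B: Add the zero-point energy.

A: That brings a barrier of 36.7 kcal/mol in electronic energy with zero-point energy above the reactant at its lowest located minimum at ωB97M-V/def2-TZVP//B3LYP-D3(BJ)/def2-SVP in the gas phase.

B: Enthalpy next?

A: For enthalpy we have a barrier of 37.1 kcal/mol in enthalpy above the reactant at its lowest located minimum at ωB97M-V/def2-TZVP//B3LYP-D3(BJ)/def2-SVP in the gas phase.

B: And free energy?

A: The harmonic treatment yields a barrier of 35.9 kcal/mol in free energy (harmonic, 1 atm) above the reactant at its lowest located minimum at ωB97M-V/def2-TZVP//B3LYP-D3(BJ)/def2-SVP in the gas phase. On the shift itself, going from electronic energy to free energy (harmonic, 1 atm) at B3LYP-D3(BJ)/def2-SVP in the gas phase lowers the barrier, counted from the reactant at its lowest located minimum, by 2.9 kcal/mol.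

B: What about the low modes?

A: Treating them after Grimme leaves us with a barrier of 36.0 kcal/mol in free energy (low modes after Grimme, 1 atm) above the reactant at its lowest located minimum at ωB97M-V/def2-TZVP//B3LYP-D3(BJ)/def2-SVP in the gas phase.

B: What does the standard state mean here?

A: The standard state is the reference pressure or concentration of each dissolved species to which a free energy is referred. The two free energies at the other standard state are a barrier of 35.9 kcal/mol in free energy (harmonic, 1 M) above the reactant at its lowest located minimum at ωB97M-V/def2-TZVP//B3LYP-D3(BJ)/def2-SVP in the gas phase and a barrier of 36.0 kcal/mol in free energy (low modes after Grimme, 1 M) above the reactant at its lowest located minimum at ωB97M-V/def2-TZVP//B3LYP-D3(BJ)/def2-SVP in the gas phase.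

B: From which zero does all of that count?

A: Each of those barriers starts at the reactant at its lowest located minimum. The minimum at the reactant end of the path is a starting point of its own. From there the climb is a barrier of 38.0 kcal/mol in electronic energy above the minimum at the reactant end of the path at ωB97M-V/def2-TZVP//B3LYP-D3(BJ)/def2-SVP in the gas phase.

B: Where does the step lead?

A: The path ends with a reaction energy in electronic energy between the minima at the two ends of the path at ωB97M-V/def2-TZVP//B3LYP-D3(BJ)/def2-SVP in the gas phase that comes to 16.1 kcal/mol. The path also has a reaction energy in electronic energy between the minima at the two ends of the path at B3LYP-D3(BJ)/def2-SVP in the gas phase that comes to 4.8 kcal/mol. The step shows a reaction energy in electronic energy between the separate, relaxed molecules of the two sides at ωB97M-V/def2-TZVP//B3LYP-D3(BJ)/def2-SVP in the gas phase that comes to 21.1 kcal/mol. The blind forecast of 12.0 kcal/mol for the reaction energy in electronic energy between the separate, relaxed molecules of the two sides at ωB97M-V/def2-TZVP//B3LYP-D3(BJ)/def2-SVP in the gas phase lies 9.1 kcal/mol under the calculated value.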